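The forecaster could see the drawn structures, the list of bonds that change and the question asked. It could see no energy, no length and no geometry from any calculation. What was drawn is this: the aldehyde `C[CH:6]=[O:1]` meets `C[CH:4]1C[C:2]1(O)[OH:8]`, a three-membered carbon ring that bears two hydroxyl groups on C2 and a methyl group on C4. The product is one molecule, `C[CH:6]([OH:1])[CH:4](C)C[C:2](O)=[O:8]`, an open chain with a hydroxyl group on C6 and a carboxylic acid group at C2.

Reading the two sides against each other gives the bookkeeping. C6-C4 forms and joins the two reactants. O1-H8 forms and turns the aldehyde oxygen into a hydroxyl group. C4-C2 breaks, so the small ring opens. O8-H8 breaks, C2-O8 rises to a double bond and C6-O1 drops to a single bond. The reacting atoms C4, C2, O8, H8, O1 and C6 form a ring of six atoms at the transition state.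

From these drawings the forecaster reasoned toward a barrier. It thought that the opening of the small ring and the new carbon-oxygen double bond of the acid would make the product much more stable than the reactants. The forecaster argued that the two hydroxyl groups on C2 would help the acid carbonyl to develop, and that the methyl group on C4 would steady whatever character C4 takes on as it detaches from C2. Against this, it reasoned that breaking one carbon-carbon bond, making another and handing over a hydrogen within one loop should be costly. It also expected the aldehyde to have trouble approaching a substituted ring carbon. On balance the forecaster expected a rather high barrier.

For the geometry, the forecaster reasoned that so much energy released should keep the new C6-C4 bond long at the saddle point. By the same argument it expected O8-H8 to be stretched only a little beyond an ordinary hydroxyl bond. The forecaster judged that the hydrogen transfer and the ring cleavage would both be in progress at the saddle point, and it guessed that the transition state would be central.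

The energies are electronic energies at B3LYP-D3/TZVP in the gas phase, each side as the set optimised it, each molecule on its own: the energies and the saddle point come from the RGD1 data set, which assigned the saddle point to this reaction with a trained classifier and reports no path followed from it at a DFT level. Ours are the bond orders (Wiberg, IAO basis) and the IAO charges, at B3LYP-D3(BJ)/def2-SVP on the set's geometries.

The new carbon-carbon bond is the one that a synthetic chemist cares about, and it comes up as the opening item. The optimised saddle point has C6-C4 measuring 2.35 Å at the transition state. Against that distance, the forecast of 2.20 Å for C6-C4 was 0.15 Å too short, which counts as a hit. Its bond order tells how much bonding goes with this distance: the analysis gives C6-C4 with a bond order of 0.34.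

Next comes the hydrogen between the two oxygens. On the side of the diol, the saddle point shows O8-H8 measuring 1.11 Å. The forecast of 1.15 Å for O8-H8 was 0.04 Å too long, which counts as a hit. On the side of the aldehyde, the same hydrogen sits with O1-H8 measuring 1.32 Å. For the two bonds that form, the bond order of C6-C4 at the transition state, 0.34, and that of O1-H8, 0.33, are about the same.

The ring bond remains. In the computed structure one finds C4-C2 measuring 1.96 Å at the transition state, and C4-C2 with a bond order of 0.44. For the two bonds that break, the bond order of O8-H8 at the transition state, 0.53, is larger than that of C4-C2, 0.44. The two carbon-oxygen bonds of the loop have C2-O8 with a bond order of 1.25 at the transition state and C6-O1 with a bond order of 1.46.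

Each bond's share of its change can be set beside the others. For the ring bond, C4-C2 has made 54% of its change in bond order. As for the other three, C6-C4, O1-H8 and O8-H8 are about equally far along at the transition state. Over the whole loop, on average the four forming and breaking bonds stand at 42% of their change in bond order at the transition state. On the look of the saddle point, the blind forecast that the transition state would be central holds: the transition state is central.

Now the energies. For the reaction as a whole the calculation gives a -49.3 kcal/mol reaction energy. For the way back there is a reverse barrier above the product that comes to 70.5 kcal/mol. In the forward direction the saddle point stands for a 21.1 kcal/mol barrier above the separate reactants. Set beside this number, the blind forecast of 32.0 kcal/mol for the barrier was 10.9 kcal/mol too high.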